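What does this step do to its two molecules, and how far apart do its two reaction energies lie?

Start with the groups drawn on and beside the reacting atoms in `CO[C:9]1=[CH:1]C[CH:5]=[CH:2]1.O=C[CH:7]=[CH2:3]>>CO[C:9]1=[CH:2][C@@H:5]2C[C@H:1]1[CH2:3][C@H:7]2C=O`.

As drawn, from left to right, this step is a Diels-Alder reaction.

The left side holds two molecules. The first, `CO[C:9]1=[CH:1]C[CH:5]=[CH:2]1`, is a five-membered carbon ring with the double bonds C1-C9 and C2-C5 joined through the bond C9-C2, and its diene unit has C1 and C5 as its two ends. A methoxy group sits on C9, right next to the reacting atom C1, and a methylene carbon links C1 and C5 on the far side of the ring. The second, `[CH2:3]=[CH:7]C=O`, has one double bond between carbons, C3-C7. A formyl group sits directly on the reacting atom C7, and C3 is a methylene end.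

The right side holds one molecule, `CO[C:9]1=[CH:2][C@@H:5]2C[C@H:1]1[CH2:3][C@H:7]2C=O`. Two bonds form, C1-C3 and C5-C7. C1-C9 drops to a single bond, C2-C5 drops to a single bond, and C3-C7 drops to a single bond, while C9-C2 rises to a double bond. A new six-membered ring closes through C1, C9, C2, C5, C7 and C3. The methoxy group on C9 now stands on that double bond, and C1, C5 and C7 are drawn as stereocentres.

The class is one in which two molecules become one; both reaction energies are differences between the separate, relaxed molecules of the two sides, product side less reactant side; the geometries, the harmonic frequencies and the energies all come from one level, B3LYP-D3(BJ)/def2-SVP in the gas phase; free energies are for ideal gases at 298.15 K, each species at 1 atm.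

The correction of this step is +18.6 kcal/mol: its reaction energy is -28.4 kcal/mol in electronic energy and -9.8 kcal/mol in free energy.

The entropy term alone comes to +14.7 kcal/mol: the product is one molecule where two moved and turned freely, and that motion is now vibration; the remaining +3.9 kcal/mol of the correction comes from zero-point energy and thermal enthalpy.

Across all classes, over 22,021 computed steps in which two molecules become one (none larger than 28 non-hydrogen atoms), the correction has a median of +18.1 kcal/mol, and four in five lie between +16.1 kcal/mol and +19.7 kcal/mol; a step of an unknown class can go by this: add 18.1 kcal/mol to its electronic reaction energy, give or take 2.0 kcal/mol. That count is mostly of cycloadditions, though, and a whole class of any kind can lie outside its margin, often at about 15 kcal/mol.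

+18.9 kcal/mol is the median correction of 4,078 counted steps of this one class; four in five of them lie from +17.3 kcal/mol to +19.7 kcal/mol; the step told here stands inside that range.

With the class known, add 18.9 kcal/mol to a further step's electronic reaction energy to get the one in free energy, with a margin of 1.6 kcal/mol, as far as that range reaches from the median; a margin here is on the correction alone, not on the reaction energy's own accuracy.

The coarser rule, worked on this step, gives -10.3 kcal/mol where the calculation has -9.8 kcal/mol: 0.5 kcal/mol apart, inside the coarser rule's margin of 2.0 kcal/mol.

With the class's median instead, -28.4 kcal/mol plus 18.9 kcal/mol makes -9.5 kcal/mol, 0.3 kcal/mol away from the computed -9.8 kcal/mol, inside the class's margin of 1.6 kcal/mol; on this step the class's rule is the closer of the two.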